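`[H]/N=C1\[CH-:9][C@@H:6](C#N)[N+:4]1=C`

The bonds that have to change are C6-N4 and C6-C9, drawn with their labels in the reaction `[H]/N=C1\[CH-:9][C@@H:6](C#N)[N+:4]1=C>>[H]/N=C(\[CH:9]=[CH:6]\C#N)[N:4]=C`. The bonds that change in this step: a carbon-nitrogen bond breaks and a carbon-carbon single bond becomes a double bond; the members of its class, steps that start from one molecule, drawn from a public data set and recomputed here, share this pattern. In the steps of one class the same bonds change and the same ones share an atom; the members have at most 10 non-hydrogen atoms. The reactant is a single four-membered ring built from N4, C6, C9 and one carbon without a label. That unlabelled carbon stands between C9 and N4 and carries an exocyclic imino group whose nitrogen bears one hydrogen. N4 is the ring nitrogen: it bears the formal positive charge, has ring bonds to C6 and to the unlabelled carbon, and is double-bonded to an exocyclic methylene end. C6 is a stereocentre, bonded to N4 and C9 and carrying one hydrogen and the cyano group. C9 bears one hydrogen and the formal negative charge, and its ring bonds run to C6 and to the unlabelled carbon. The molecule is neutral overall, and its two formal charges stand on opposite corners of the ring, N4 and C9. C6-N4 breaks, and the ring opens. C6-C9 rises to a double bond, and the stereocentre at C6 is gone. The product is an open chain that carries formal charges on none of its atoms. C9 and C6 each bear one hydrogen at the new double bond, and N4 is a neutral nitrogen with two neighbours, the methylene carbon and the unlabelled carbon. B3LYP-D3(BJ)/def2-SVP for energies, geometries and harmonic frequencies alike, an ideal gas at 298.15 K and 1 atm; in this class one molecule passes through the saddle point, and barriers count from the minimum at the reactant end of the path. From electronic to Gibbs free energy a barrier adds three changes: zero-point energy, thermal enthalpy, and entropy times minus the temperature. In electronic energy the barrier is 12.1 kcal/mol, in free energy 11.2 kcal/mol: this step's correction comes to -0.9 kcal/mol. Four in five of 74 counted steps of the class show a correction from -1.6 kcal/mol to -0.5 kcal/mol, median -1.0 kcal/mol; this step's correction lies inside that range. To estimate a further step of this class, take 1.0 kcal/mol off its electronic barrier and expect to be within 0.6 kcal/mol, as for at least four in five counted steps. Tried on this step: 12.1 kcal/mol with 1.0 kcal/mol taken off comes to 11.1 kcal/mol; the calculation gives 11.2 kcal/mol: 0.1 kcal/mol off, inside the margin.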